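At first sight of the two structures the forecaster thought of a ring. Here they are, as the step is drawn: `[CH:5]#[N+:7][CH2-:1].CC(=O)N(C)[CH:6]=[CH2:3]>>CC(=O)N(C)[C@@H:6]1[CH2:1][N:7]=[CH:5][CH2:3]1`.

As drawn, from left to right, this step is a 1,3-dipolar cycloaddition of a nitrile ylide to an alkene.

Partner A is `[CH:5]#[N+:7][CH2-:1]`, which bears C1, C5 and N7, and partner B is `[CH2:3]=[CH:6]N(C)C(C)=O`, which bears C3 and C6.

Let us read the board slowly. Partner A has N7 in the middle, with C5 triply bonded to it on one side and C1, the carbon with the formal negative charge, on the other. Partner B is an alkene whose C6 carries the nitrogen of the acetamido group and whose C3 is a methylene end. Two bonds must form, C5-C3 and C1-C6, and C3-C6 drops to a single bond while C5-N7 drops to a double bond. A five-membered ring closes in the product.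

The forecaster pictured C1 as an electron-rich carbanion end and C5 as an electrophilic nitrile carbon, a picture that is probably mistaken, since in a simple nitrile ylide the nitrile carbon is usually the more nucleophilic end. It reasoned that the nitrogen on C6 should push electron density toward C3. The forecaster judged that a nucleophilic dipole meeting an electron-rich alkene was not the most favourable electronic match, and it expected the barrier to pay for that. The forecaster expected the strongest early contact between C3 and C5, and it guessed the shorter distance for C5-C3. It guessed the longer one for C1-C6. The forecaster concluded that unequal bonds and a strong release of energy should put the transition state early, closer to the reactants than to the ring.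

Now we turn to the calculation. Here the level is ωB97M-V/def2-TZVP//B3LYP-D3(BJ)/def2-SVP in the gas phase, energies are told in electronic energy and a barrier is measured from the separated molecules, save where something else is named.

We begin with the frontier orbitals of the two partners. Partner A has the HOMO of partner A at -5.8 eV at B3LYP-D3(BJ)/def2-SVP and the LUMO of partner A at -0.5 eV at B3LYP-D3(BJ)/def2-SVP. Partner B has the HOMO of partner B at -6.2 eV at B3LYP-D3(BJ)/def2-SVP and the LUMO of partner B at -0.4 eV at B3LYP-D3(BJ)/def2-SVP. The gap from the HOMO of partner A to the LUMO of partner B at B3LYP-D3(BJ)/def2-SVP, 5.4 eV, is smaller than the gap from the HOMO of partner B to the LUMO of partner A at B3LYP-D3(BJ)/def2-SVP, 5.8 eV.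

What is the energy balance of closing the ring? For the whole step we have a reaction energy of -71.5 kcal/mol at ωB97M-V/def2-TZVP//B3LYP-D3(BJ)/def2-SVP in the gas phase, in electronic energy, between the separate, relaxed molecules of the two sides.

How high is the pass on the way there? One set of structures, the saddle point and the minima on both sides as optimised at B3LYP-D3(BJ)/def2-SVP, gives a barrier in electronic energy above the separated molecules in the gas phase of 7.7 kcal/mol at B3LYP-D3(BJ)/def2-SVP, 9.3 kcal/mol at M06-2X/6-311+G(d,p), 7.9 kcal/mol at M06-2X/6-31G(d), 6.5 kcal/mol at PBE0-D3(BJ)/def2-SVP and 10.9 kcal/mol at ωB97M-V/def2-TZVP. The blind forecast of 13.0 kcal/mol for the barrier in electronic energy above the separated molecules at ωB97M-V/def2-TZVP//B3LYP-D3(BJ)/def2-SVP in the gas phase was 2.1 kcal/mol too high.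

We can also change the medium around the molecules. The barrier, counted from the separated molecules, rises by 1.6 kcal/mol on the way from the gas phase into the SMD (solvation model based on density) continuum model of acetonitrile, at B3LYP-D3(BJ)/def2-SVP, in electronic energy. The barrier, counted from the separated molecules, moves by 0.8 kcal/mol on the way from the gas phase into the SMD (solvation model based on density) continuum model of toluene, at B3LYP-D3(BJ)/def2-SVP, in electronic energy: the two values count as about the same.

Now we stand at the saddle point itself, which has a single imaginary frequency of 453i cm-1. In that motion, C5-C3 makes up 59% of the stretching of the two forming bonds in the imaginary mode, and C1-C6 makes up 41% of the stretching of the two forming bonds in the imaginary mode.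

The optimised structure has a C5-C3 distance of 2.30 Å at the transition state. The forecast of 2.25 Å for C5-C3 was 0.05 Å too short, which counts as a hit.

For the other new bond we read a C1-C6 distance of 2.51 Å. The forecast of 2.55 Å for C1-C6 was 0.04 Å too long, which counts as a hit.

The finished ring has a C5-C3 distance of 1.51 Å at the product end of the path and a C1-C6 distance of 1.56 Å.

One definition goes on the board: by bond order is meant the Wiberg bond order in the IAO basis, by charge the IAO charge, at B3LYP-D3(BJ)/def2-SVP. How far have the new bonds come? The saddle point carries a C5-C3 bond order of 0.30 at the transition state and a C1-C6 bond order of 0.25. C5-C3 has covered 30% of the way to its product bond order, and C1-C6 has covered 26% of the way to its product bond order. C5-C3 and C1-C6 are about equally far along at the transition state. Two of the bonds already present have their own values, a C3-C6 bond order of 1.58 at the transition state and an N7-C1 bond order of 1.41. Between the partners, partner A has given up 0.07 e of charge at the transition state, and partner B has taken up 0.07 e of charge at the transition state. Along the path the bonds change in one stage. On average the two forming bonds stand at 28% of their change in bond order at the transition state. The blind forecast that the transition state would be early holds: the transition state is early.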